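`CO[C:6]([O:1][C@H:9](Cl)[CH:5]=[CH2:7])=[CH2:4]`

Six atoms carry all the change in this step, and at the saddle point they close into a ring with the shape of a boat: O1, C6, C4, C7, C5 and C9. The starting material is `CO[C:6]([O:1][C@H:9](Cl)[CH:5]=[CH2:7])=[CH2:4]`. In it O1 links two pieces. On one side sits C6, which also bears a methoxy group and a double bond to the methylene carbon C4. On the other side sits C9, which bears the chlorine and the vinyl group made of C5 and C7.

Reading round the ring, C4-C7 forms between the two methylene ends, and O1-C9 breaks. The double bonds shift along with them. C4-C6 drops to a single bond and C5-C7 drops to a single bond, while C6-O1 rises to a double bond and C9-C5 rises to a double bond. What comes out is `CO[C:6](=[O:1])[CH2:4][CH2:7]/[CH:5]=[CH:9]\Cl`, a methyl ester with a chloroalkene at the end of its chain.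

All structures, meaning the saddle point and the minima on both sides of it, were optimised at B3LYP-D3(BJ)/def2-SVP in the gas phase. The other levels are single points on those structures. How high is the barrier at the level of the geometry? What do the other levels make of it, and what of the reaction energy?

A word on conventions comes before any energy: unless something else is named, an energy here is an electronic energy at B3LYP-D3(BJ)/def2-SVP in the gas phase, and a barrier is counted from the reactant at its lowest located minimum.

For the climb to the boat-shaped saddle point, the barrier in electronic energy above the reactant at its lowest located minimum in the gas phase, always with the saddle point and the minima on both sides as optimised at B3LYP-D3(BJ)/def2-SVP, comes to 25.8 kcal/mol at B3LYP-D3(BJ)/def2-SVP, 28.6 kcal/mol at B3LYP/def2-SVP and 32.0 kcal/mol at M06-2X/6-31G(d).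

Now the reaction energies. At the geometry's own level the calculation gives a -35.2 kcal/mol reaction energy in electronic energy between the separate, relaxed molecules of the two sides at B3LYP-D3(BJ)/def2-SVP in the gas phase. Next to it stands a -35.1 kcal/mol reaction energy in electronic energy between the separate, relaxed molecules of the two sides at B3LYP/def2-SVP//B3LYP-D3(BJ)/def2-SVP in the gas phase. The third value is a -35.3 kcal/mol reaction energy in electronic energy between the separate, relaxed molecules of the two sides at M06-2X/6-31G(d)//B3LYP-D3(BJ)/def2-SVP in the gas phase.

That leaves the shifts of the barrier against the geometry's own level, taken in the same order of levels. In electronic energy in the gas phase, the change from B3LYP-D3(BJ)/def2-SVP to B3LYP/def2-SVP//B3LYP-D3(BJ)/def2-SVP raises the barrier, counted from the reactant at its lowest located minimum, by 2.8 kcal/mol. In electronic energy in the gas phase, the change from B3LYP-D3(BJ)/def2-SVP to M06-2X/6-31G(d)//B3LYP-D3(BJ)/def2-SVP raises the barrier, counted from the reactant at its lowest located minimum, by 6.2 kcal/mol.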